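`[BH3-:3][NH3+:4].Fc1ccccc1C[CH:2]=[O:8]`

The bonds that have to be made and broken, among the named atoms B3, N4, H4, H3, C2 and O8, are read from the reaction as drawn: `[BH3-:3][NH3+:4].Fc1ccccc1C[CH:2]=[O:8]>>[BH2:3][NH2:4].Fc1ccccc1C[CH2:2][OH:8]`. As drawn, from left to right, this step is a transfer of two hydrogens from an amine borane to a carbonyl group. On the left stand two molecules. In the amine borane `[BH3-:3][NH3+:4]`, B3 and N4 are joined directly; B3 carries three hydrogens and a formal negative charge, and N4 carries three hydrogens and a formal positive charge. Of these six hydrogens, two move: H3 on B3 and H4 on N4. The second molecule, `Fc1ccccc1C[CH:2]=[O:8]`, is an aldehyde. Its carbonyl carbon C2 is doubly bonded to O8 and bears one hydrogen and a methylene group. That methylene group links C2 to a six-membered benzene ring, and a fluorine sits on the ring carbon next to the point of attachment. The ring, the fluorine and the methylene group lie outside the named atoms and keep their bonds as drawn. Two bonds break, B3-H3 and H4-N4, and two bonds form, H3-C2 and H4-O8. H3 thus passes from boron to carbon, and H4 passes from nitrogen to oxygen. In the same step, C2-O8 drops to a single bond. On the right, in `[BH2:3][NH2:4]`, B3 and N4 each bear two hydrogens, and the drawing gives them no formal charges. New in `Fc1ccccc1C[CH2:2][OH:8]` are the bonds to H3 and H4: C2 now bears two hydrogens, the methylene group and O8, and O8 bears the former H4. This second product is a primary alcohol. Electronic energies in the gas phase, barriers from the complex of the two partners; both levels on geometries from B3LYP-D3(BJ)/def2-SVP. Counted from the separated molecules this step's barrier at M06-2X/def2-TZVP is 1.7 kcal/mol: the two first bind to a complex 9.4 kcal/mol below them, and it is from that complex that the climb to the saddle point starts; so the barriers here count from it. At M06-2X/def2-TZVP this step's barrier is 11.1 kcal/mol, at ωB97M-V/def2-TZVP 13.3 kcal/mol: a move by +2.2 kcal/mol. Among the 155 steps of its class computed alike the median move is +2.3 kcal/mol; between +1.7 kcal/mol and +2.9 kcal/mol lie eight of ten: this step lies inside that span. In eight of ten or more of these steps the class's median, added to the barrier at M06-2X/def2-TZVP, gave the barrier at ωB97M-V/def2-TZVP to within 0.6 kcal/mol: on a next step of the class computed alike allow for that much. For this step the sum is 13.4 kcal/mol and the barrier at ωB97M-V/def2-TZVP 13.3 kcal/mol: 0.1 kcal/mol apart, within the allowance; with nothing added the two barriers lie 2.2 kcal/mol apart; this step is one of the 155 steps counted.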